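`FC(F)(F)[C:7]#[N+:8][O-:6].C[C:2]1=[CH:9]CCCC1=O>>C[C@@:2]12C(=O)CCC[C@@H:9]1[C:7](C(F)(F)F)=[N:8][O:6]2`

`FC(F)(F)[C:7]#[N+:8][O-:6].O=C1CCC[CH:9]=[C:2]1F>>O=C1CCC[C@H:9]2[C:7](C(F)(F)F)=[N:8][O:6][C@@:2]12F`

One class holds both reactions shown: taken from left to right as drawn, either one is a 1,3-dipolar cycloaddition of a nitrile oxide to an alkene.

The methyl member and the fluoro member differ in a single group, the one on C2: a methyl group in the methyl member, a fluorine atom in the fluoro member. On the left-hand side of each reaction stand two molecules. One is the same in both members: a chain of C7, N8 and O6, with a trifluoromethyl group on C7, a triple bond C7-N8, a positive formal charge on N8 and a negative formal charge on O6. The other is a six-membered ring ketone with a double bond C9-C2, in which C2 is the ring atom bonded to the carbonyl carbon. On the right-hand side of each reaction stands one molecule, with two new bonds: C7-C9 forms and O6-C2 forms. No pair of atoms bonded on the left-hand side is left unbonded on the right-hand side. C9-C2 drops to a single bond, and C7-N8 drops to a double bond. The formal charges are gone. C2, C9, C7, N8 and O6 make up a five-membered ring, which shares C9-C2 with the six-membered ring. The changed group sits directly on C2, an atom whose bonds change, on both sides: on the left-hand side at one end of the double bond C9-C2, on the right-hand side on the carbon that carries O6.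

The same structures, those optimised at B3LYP-D3(BJ)/def2-SVP, are used at both levels; two reaction energies within 1.0 kcal/mol of each other are too close to call; otherwise the more negative one is named as the lower; what is compared throughout is the electronic reaction energy in the gas phase; both reaction energies are defined alike: the difference between the separate, relaxed molecules of the two sides, with the left-hand side subtracted.

Taken at B3LYP-D3(BJ)/def2-SVP, the reaction energy is -44.1 kcal/mol in the methyl member's case and -47.8 kcal/mol in the fluoro member's: a difference of 3.7 kcal/mol, and the fluoro member lies lower.

The methyl member has a reaction energy of -38.7 kcal/mol at B3LYP-D3(BJ)/def2-TZVP, the fluoro member one of -42.6 kcal/mol: the fluoro member is lower in reaction energy by 3.9 kcal/mol.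

Subtracting the methyl member's reaction energy from the fluoro member's gives the energy of a formal exchange: the fluoro member's reaction forwards, the methyl member's backwards.

On going from B3LYP-D3(BJ)/def2-SVP to B3LYP-D3(BJ)/def2-TZVP the reaction energy of the methyl member shifts by +5.4 kcal/mol, the one of the fluoro member by +5.2 kcal/mol; that takes the difference from -3.7 kcal/mol to -3.9 kcal/mol: a change of 0.2 kcal/mol.

From 961 reactions of this class 865 pairs were formed and counted: the median sizes are 4.4 kcal/mol for the shift of a reaction energy and 0.5 kcal/mol for the change of a difference; in eight pairs out of ten the change stays at 0.9 kcal/mol or less; ranking is possible at B3LYP-D3(BJ)/def2-SVP for 624 pairs: at B3LYP-D3(BJ)/def2-TZVP the ranking comes out the same in 541, opposite in none, too close to call in 83; that count includes this pair.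

For a pair of the class that was not counted, take the difference as it stands at B3LYP-D3(BJ)/def2-SVP and use that value at B3LYP-D3(BJ)/def2-TZVP: eight pairs out of ten stay within 0.9 kcal/mol; the lower member stays the lower in 541 of 624 pairs that can be ranked; the 0.5 kcal/mol of a difference compares with 4.4 kcal/mol for a reaction energy on its own: at least double; the 0.9 kcal/mol reflects how the differences scatter, not how accurate either level is.

This pair: a change of 0.2 kcal/mol in the difference, within the 0.9 kcal/mol that covers eight pairs in ten; the fluoro member stays the lower member, at B3LYP-D3(BJ)/def2-SVP and at B3LYP-D3(BJ)/def2-TZVP.

How often such an estimate holds was counted on some computed cases of the class; for further cases it may hold less often.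

With the geometries unchanged, a better level, ωB97M-V/def2-TZVP, gives reaction energies of -52.2 kcal/mol for the methyl member and -56.4 kcal/mol for the fluoro member.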